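Start with the groups that flank the ring-to-ring bond in each of these molecules. That is where I look first on a new structure, reading the atoms beside the axis on both rings and what they carry. In each the step is the passage of two linked aromatic rings through a common plane. All of the figures in this note come from one route, applied in the same way to each structure. Behind the energies and coordinates stands a neural network potential named OrbMol v2.

Take compound P, `c12[n:2](cc(cc2)/C(c2ccccc2)=C/C(NC)=O)[c:8]([c:7]([NH2:4])n1)-[c:3]1[c:6](c(c(F)c[cH:1]1)F)F`. Next to the axis of compound P, C7 bears an amino group, N2 belongs to a fused ring, C6 bears a fluorine and C1 bears a hydrogen. The fused system is an imidazole ring sharing N2 and a carbon with a pyridine ring, and C8 sits in the imidazole ring between C7 and N2. The ring across the axis carries further fluorines on the carbons next along from C6. Far out on the pyridine ring hangs an alkene arm bearing a phenyl group and a methyl amide. Going through the plane brings C7 of compound P past C1 and N2 past C6. The twist of one ring against the other of compound P is about 50° in the first minimum, 5° at the saddle point and about 55° in the second minimum. Where C7 of compound P passes C1, the nearest approach is H4···H1 at 1.94 Å.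

Next comes compound Q, `Clc1ccc2[nH]c(=O)[c:15]([c:12](-[c:9]3[cH:14]ccc[c:11]3F)[c:16]2c1)[NH2:10]`. Around C12-C9 of compound Q, C15 bears an amino group, C16 belongs to a fused ring, C11 bears a fluorine and C14 bears a hydrogen. C12 sits in a pyridone ring, where C15 stands between C12 and the carbonyl carbon. C16 is shared with a benzene ring, and a chlorine sits on that ring two atoms along from C16. Going through the plane brings C15 of compound Q past C14 and C16 past C11. In the first minimum the twist of one ring against the other of compound Q is about 70°, at the transition state 13°, in the second minimum about 70°. At the saddle point, where C15 of compound Q meets C14, H10···H14 is down to 2.07 Å.

Last comes compound R, `c1[c:20](F)[c:22]([cH:21]c(F)c1)-[c:19]1[c:17]([O:18]Cc2ncnn2C)nn2[c:23]1cnnc2-c1c(cccc1)F`. Around C19-C22 of compound R, C17 bears an ether oxygen, C23 belongs to a fused ring, C20 bears a fluorine and C21 bears a hydrogen. C19 belongs to a pyrazole ring, with C17 and C23 as its neighbours in that ring. The pyrazole ring shares C23 and a nitrogen with a triazine ring, and the triazine ring carries a fluorophenyl group. O18 leads through a methylene carbon to a methylated triazole ring. The phenyl ring on C22 carries a second fluorine on the carbon next along from C21. Going through the plane brings C17 of compound R past C21 and C23 past C20. The twist about C19-C22 of compound R moves from about 40° through 1° at the transition state to about 40°. On the edge where C17 of compound R faces C21, the closest contact at the saddle point is O18···H21 at 2.07 Å.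

The potential stands in for ωB97M-V/def2-TZVPD. With the drawings read, one question remains. How do the barriers rank? The scale is gas-phase electronic energy, from the starting form. The calculation finds an 11.1 kcal/mol barrier for compound P and a 24.0 kcal/mol barrier for compound Q. It also gives a barrier of 4.3 kcal/mol for compound R. Each barrier comes from one starting conformer only. The end minus the start of compound P is 0.3 kcal/mol, too little to call one the lower. The end minus the start of compound Q is 0.3 kcal/mol, too little to call one the lower. The end of compound R lies at 0.9 kcal/mol against the start, which counts as level. Ranked by rising barrier: compound R, compound P, compound Q. Keep the side arms in view when reading that order: the amide arm of compound P, the chlorine of compound Q and the triazole arm of compound R. The molecules differ in more than the groups next to the axis. Each number belongs to the one path drawn here. Each molecule has one located transition state here, and more may exist.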